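How far does the barrier of a single reaction step differ from level to level if the saddle point stays the same?

Let us take one step and read it slowly, beginning with the drawing: `C=C/[CH:9]=[N+:3](/C)[O-:5].C[C:8](CO)=[CH2:1]>>C=C[C@@H:9]1[N:3](C)[O:5][CH2:1][C@:8]1(C)CO`. On the left, C9 carries a vinyl group and one hydrogen and is double-bonded to N3. N3 carries a methyl group and a positive formal charge, and it is joined to O5, which has the negative charge. In the second molecule, C8 carries a methyl group and a hydroxymethyl group, and C1 is a methylene end. Two bonds form, C9-C8 and O5-C1. C9-N3 drops to a single bond, and so does C8-C1. The atoms C9, N3, O5, C1 and C8 make up a five-membered ring in the product, with the vinyl group on C9 and the methyl and hydroxymethyl groups both on C8.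

The step drawn here, read from left to right, is a 1,3-dipolar cycloaddition of a nitrone to an alkene.

Now to your question. The saddle point and the minima on both sides were optimised at B3LYP-D3(BJ)/def2-SVP in gas phase, and every other level is a single point on those structures. Three things stay open. How high is the barrier at the level of the geometry? What does each other level do to that number? And what becomes of the reaction energy? As a ground rule, unless something else is named, barriers are counted from the separated molecules and given in electronic energy, in the gas phase, at B3LYP-D3(BJ)/def2-SVP.

Take the shifts before the barriers themselves, one single point at a time. In the calculation, set against B3LYP-D3(BJ)/def2-SVP, B3LYP-D3(BJ)/6-31G(d)//B3LYP-D3(BJ)/def2-SVP moves the barrier, counted from the separated molecules, by 0.7 kcal/mol: the two values count as about the same; both barriers are in electronic energy in the gas phase. The second single point is the next one to ask about. Set against B3LYP-D3(BJ)/def2-SVP, M06-2X/6-311+G(d,p)//B3LYP-D3(BJ)/def2-SVP raises the barrier, counted from the separated molecules, by 2.9 kcal/mol; both barriers are in electronic energy in the gas phase. Then comes the third: set against B3LYP-D3(BJ)/def2-SVP, PBE0-D3(BJ)/def2-SVP//B3LYP-D3(BJ)/def2-SVP lowers the barrier, counted from the separated molecules, by 1.1 kcal/mol; both barriers are in electronic energy in the gas phase. The fourth and final single point remains: set against B3LYP-D3(BJ)/def2-SVP, ωB97X-D/def2-TZVP//B3LYP-D3(BJ)/def2-SVP raises the barrier, counted from the separated molecules, by 6.9 kcal/mol; both barriers are in electronic energy in the gas phase.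

Now the barriers themselves, in the same sequence, with the geometry's own level at the head: keeping the structures of the saddle point and of the minima on both sides as B3LYP-D3(BJ)/def2-SVP gave them, the barrier in electronic energy above the separated molecules in the gas phase is 15.3 kcal/mol at B3LYP-D3(BJ)/def2-SVP, 14.6 kcal/mol at B3LYP-D3(BJ)/6-31G(d), 18.2 kcal/mol at M06-2X/6-311+G(d,p), 14.2 kcal/mol at PBE0-D3(BJ)/def2-SVP and 22.2 kcal/mol at ωB97X-D/def2-TZVP.

What of the two ends of the path? The calculation assigns the step as drawn a -26.6 kcal/mol reaction energy at B3LYP-D3(BJ)/def2-SVP in the gas phase, in electronic energy, between the separate, relaxed molecules of the two sides. The single points, in the same sequence, begin with a -27.5 kcal/mol reaction energy at B3LYP-D3(BJ)/6-31G(d)//B3LYP-D3(BJ)/def2-SVP in the gas phase, in electronic energy, between the separate, relaxed molecules of the two sides. Next stands a -31.9 kcal/mol reaction energy at M06-2X/6-311+G(d,p)//B3LYP-D3(BJ)/def2-SVP in the gas phase, in electronic energy, between the separate, relaxed molecules of the two sides. Then comes a -33.8 kcal/mol reaction energy at PBE0-D3(BJ)/def2-SVP//B3LYP-D3(BJ)/def2-SVP in the gas phase, in electronic energy, between the separate, relaxed molecules of the two sides. Closing the sequence is a -26.7 kcal/mol reaction energy at ωB97X-D/def2-TZVP//B3LYP-D3(BJ)/def2-SVP in the gas phase, in electronic energy, between the separate, relaxed molecules of the two sides.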